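Every bond survives this step: the atoms joined at the start are joined at the end, the rings stay whole, and the final drawing repeats the first. Here are the molecules: `N1(CCNCC1)c1ccc2[c:4]([c:1](Cl)ccc2n1)[NH:5][C:3](CCc1ccc(cc1Cl)Cl)=[O:6]`, case A, and `c1c(c([c:11](cc1)[C:10](=[O:8])[NH:12][c:7]1cccc2cccnc21)O)C`, case B. Each shows a turn around the bond from carbon to nitrogen of an N-aryl amide. At the axis the drawings read alike: a carbonyl carbon, C3 or C10, holds its oxygen, O6 or O8, and a nitrogen, N5 or N12, and that nitrogen holds a hydrogen, H5 or H12, plus a quinoline ring carbon, C4 or C7. The origin of energies and coordinates is OrbMol v2, which is a neural network potential. Now the surroundings. In case A, C3 carries a saturated chain ending in a phenyl ring with chlorines on it, and C4 sits beside C1, which holds a chlorine, while a piperazine ring hangs from the far ring of the quinoline. In case B, C10 sits directly on the aromatic carbon C11, with a hydroxy group on the neighbouring ring carbon and a methyl group beyond that, and C7 sits beside the fusion carbon that holds the quinoline nitrogen. The molecules differ in more than the groups beside the axis. Case A first, then.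

Gas-phase electronic energy is meant, measured from the starting form. The step passes through a saddle point 19.7 kcal/mol above the start for case A. Each barrier comes from one starting conformer only. The end of case A lies 1.6 kcal/mol above the start, which leaves 18.1 kcal/mol for the reverse step of case A. Now the geometry, starting with who faces the carbonyl oxygen. The side of O6 of case A is held by H5 in the first minimum and by C4 in the second minimum. The dihedral angle O6-C3-N5-H5 of case A goes from about 10° in the first minimum to 62° at the transition state and to about 165° in the second minimum. The torsion angle O6-C3-N5-C4 of case A moves from about 165° through -71° at the saddle point to about 10°. At the saddle point H5 and C4 of case A straddle the carbonyl plane and lean toward O6. Next, the bonds at the axis. C3-N5 of case A reads 1.44 Å in the transition state, against 1.38 Å in the first minimum and 1.38 Å in the second minimum. C3-O6 of case A moves from 1.21 Å through 1.20 Å in the transition state to 1.21 Å. Then the nitrogen itself. In the first minimum the sum of the three bond angles at N5 of case A is 355°, at the transition state about 345°, in the second minimum 354°. Last, the quinoline end. The group joined through N5-C4 of case A turns as well. The departure from flat about N5-C4 of case A goes from about 65° in the first minimum to about 25° in the transition structure and to about 60° in the second minimum. OrbMol v2 imitates ωB97M-V with def2-TZVPD.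

Over to the phenol amide, which has to clear a 14.5 kcal/mol barrier for case B. The second minimum of case B sits 6.7 kcal/mol above the first. The side of O8 of case B is held by C7 in the first minimum and by H12 in the second minimum. C10-N12 of case B reads 1.43 Å at the saddle point, against 1.36 Å in the first minimum and 1.37 Å in the second minimum. A turn about C11-C10 of case B comes with the motion. Now set the saddle points side by side. From case B to case A the barrier goes up by 5.2 kcal/mol. Final note to self, on the paths. A single way over the top was located per molecule, and more may exist.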